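In `COC(=O)C[N:5](C)C.C[CH:3](C)[Br:2]>>COC(=O)C[N+:5](C)(C)[CH:3](C)C.[Br-:2]`, N5-C3 forms and C3-Br2 breaks. As drawn, from left to right, this step is a Menshutkin reaction (an amine with an alkyl halide).

What do the structures show at the two ends? N5 starts neutral, bonded to two methyl groups and to the methylene carbon that carries the ester group. C3 starts with two methyl groups, one hydrogen and Br2. In the product, N5 has four carbon neighbours and a formal positive charge, and Br2 stands alone as bromide with a formal negative charge. Two neutral molecules end as a pair of ions. The ester group appears unchanged on both sides of the arrow.

Between these two ends lies a saddle point. What number belongs to it? A barrier is a difference in energy, so any answer has to say what is counted, how, and from where. How high is this barrier under one stated convention, and what becomes of the number when the method or the surrounding medium is changed?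

Take the convention to begin with. What follows is electronic energy at ωB97M-V/def2-TZVP on geometries from B3LYP-D3(BJ)/ma-def2-SVP (with p functions on hydrogen) in a conductor-like polarizable continuum model of acetonitrile wherever nothing else is named, with each barrier counted from the separated molecules; the geometries were optimised in that medium too. For this saddle point, the calculation gives a barrier of 14.6 kcal/mol in electronic energy above the separated molecules at ωB97M-V/def2-TZVP//B3LYP-D3(BJ)/ma-def2-SVP (with p functions on hydrogen) in a conductor-like polarizable continuum model of acetonitrile.

What becomes of that figure when the energies are worked out by other methods on the same structures? The barrier in electronic energy above the separated molecules in a conductor-like polarizable continuum model of acetonitrile, always with the saddle point and the minima on both sides as optimised at B3LYP-D3(BJ)/ma-def2-SVP (with p functions on hydrogen), comes to 7.7 kcal/mol at B3LYP-D3(BJ)/ma-def2-SVP (with p functions on hydrogen), 14.7 kcal/mol at M06-2X/def2-TZVP, 13.8 kcal/mol at ωB97X-D/def2-TZVP and 14.6 kcal/mol at ωB97M-V/def2-TZVP.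

How much of the climb hangs on the surrounding medium? Three media can be set beside one another. In the first comparison, going from the gas phase to a conductor-like polarizable continuum model of dichloromethane at B3LYP-D3(BJ)/ma-def2-SVP (with p functions on hydrogen), both on the geometries optimised in a conductor-like polarizable continuum model of acetonitrile, in electronic energy, lowers the barrier, counted from the separated molecules, by 7.0 kcal/mol. In the second, going from the gas phase to a conductor-like polarizable continuum model of acetonitrile at B3LYP-D3(BJ)/ma-def2-SVP (with p functions on hydrogen), both on the geometries optimised in a conductor-like polarizable continuum model of acetonitrile, in electronic energy, lowers the barrier, counted from the separated molecules, by 8.0 kcal/mol. In the third, going from the gas phase to a conductor-like polarizable continuum model of water at B3LYP-D3(BJ)/ma-def2-SVP (with p functions on hydrogen), both on the geometries optimised in a conductor-like polarizable continuum model of acetonitrile, in electronic energy, lowers the barrier, counted from the separated molecules, by 8.2 kcal/mol.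

Where does the step lead, once the saddle point is passed and the ions have formed? The path ends with a reaction energy in electronic energy between the minima at the two ends of the path at B3LYP-D3(BJ)/ma-def2-SVP (with p functions on hydrogen) in a conductor-like polarizable continuum model of acetonitrile that comes to -20.5 kcal/mol. The step closes on a reaction energy in electronic energy between the minima at the two ends of the path at ωB97M-V/def2-TZVP//B3LYP-D3(BJ)/ma-def2-SVP (with p functions on hydrogen) in a conductor-like polarizable continuum model of acetonitrile that comes to -19.9 kcal/mol.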